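`C/[CH:5]=[CH:6]/[CH2:9][O:3]/[CH:2]=[CH:8]/[N+](=O)[O-]`

Two bonds decide this rearrangement: C8-C5 forms and O3-C9 breaks. The starting material is `C/[CH:5]=[CH:6]/[CH2:9][O:3]/[CH:2]=[CH:8]/[N+](=O)[O-]`, an allyl vinyl ether with a methyl group on C5 and a nitro group on C8. The product is `C[C@@H:5]([CH:6]=[CH2:9])[C@@H:8]([N+](=O)[O-])[CH:2]=[O:3]`, an aldehyde in which C5 and C8 are neighbours and both are stereocentres.

The other four changes can be read straight off the drawings. C2-O3 rises to a double bond and becomes the aldehyde carbonyl. C9-C6 rises to a double bond and becomes the terminal vinyl group. C8-C2 drops to a single bond. C6-C5 drops to a single bond. The six reacting atoms C5, C6, C9, O3, C2 and C8 form a ring of six atoms at the transition state, and its shape is a chair.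

What a chemist planning this step wants to learn is plain enough. How high is the barrier? Where on the path does the transition state lie? Do the carbon-oxygen bond and the new carbon-carbon bond change together, or one after the other?

Two conventions are needed for what comes next. For the energies, barriers are counted from the minimum at the reactant end of the path; unless something else is named they are given in electronic energy, in the gas phase, at B3LYP-D3(BJ)/def2-SVP. For the bonds, bond orders are Wiberg bond orders in the IAO basis and charges are IAO charges.

Now walk the path from the ether end. The thing to look at is the pair of distances at the two open ends of the six-atom ring, the gap between C8 and C5 and the length of O3-C9. In the calculation, 24% into the stretch of the path in which the bonds change, the electronic energy at B3LYP-D3(BJ)/def2-SVP in the gas phase stands at 21.4 kcal/mol above the minimum at the reactant end of the path; C8-C5 is 2.59 Å long (bond order 0.10), O3-C9 is 1.79 Å long (0.59).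

Where is the top of the hill? The computed path says that the transition state lies at 43% of the stretch of the path in which the bonds change. The climb to it comes out as a barrier in electronic energy above the minimum at the reactant end of the path at B3LYP-D3(BJ)/def2-SVP in the gas phase that comes to 24.6 kcal/mol. A single-point energy on the same geometry yields a barrier in electronic energy above the minimum at the reactant end of the path at ωB97M-V/def2-TZVP//B3LYP-D3(BJ)/def2-SVP in the gas phase that comes to 30.5 kcal/mol.

Beyond the top, look again at the same two distances, and at how the two bond orders now stand against each other. On the product side, 75% into the stretch of the path in which the bonds change, the electronic energy at B3LYP-D3(BJ)/def2-SVP in the gas phase stands at 15.9 kcal/mol above the minimum at the reactant end of the path; C8-C5 is 2.03 Å long (bond order 0.63), O3-C9 is 2.35 Å long (0.09).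

That leaves the question of sequence for the two bonds that are made and broken. Each of them has a point where its own change is midway, and these points can be set side by side. For the breaking bond, O3-C9 reaches half of its change at 34% of the stretch of the path in which the bonds change. For the forming bond, C8-C5 reaches half of its change at 63% of that stretch. As for the sequence, along the path O3-C9 changes before C8-C5.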